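What is the barrier of this step, and what becomes of that number when the kind of energy and the level of theory are varied? The step as drawn is `C[C:3]#[N+:2][CH2-:5].C[C:1]#[C:4]c1cc(F)cc(F)c1>>C[C:3]1=[N:2][CH2:5][C:1](C)=[C:4]1c1cc(F)cc(F)c1`. On the left, a methyl group sits on C3, the methylene end C5 bears the formal negative charge, and N2 between them bears the formal positive charge. In the second partner, a methyl group sits on C1 and a phenyl ring carrying two fluorine atoms sits on C4. Two bonds form, C3-C4 and C5-C1. The bonds C4-C1 and N2-C3 are drawn triple on the left and double on the right. The drawn product has a five-membered ring, with the methyl groups and the difluorophenyl group as its substituents. As drawn, from left to right, this step is a 1,3-dipolar cycloaddition of a nitrile ylide to an alkyne.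

How high is the saddle point between these two ends, and which number is meant by that? The level is ωB97M-V/def2-TZVP//B3LYP-D3(BJ)/def2-SVP in the gas phase and the energies are given in electronic energy, unless something else is named; a barrier is counted from the complex of the two partners. On that footing the calculation finds a barrier of 12.7 kcal/mol in electronic energy above the complex of the two partners at ωB97M-V/def2-TZVP//B3LYP-D3(BJ)/def2-SVP in the gas phase.

What happens as the kind of energy is varied? Counting the zero-point energy brings a barrier of 12.5 kcal/mol in electronic energy with zero-point energy above the complex of the two partners at ωB97M-V/def2-TZVP//B3LYP-D3(BJ)/def2-SVP in the gas phase. Going from electronic energy to electronic energy with zero-point energy at B3LYP-D3(BJ)/def2-SVP in the gas phase moves the barrier, counted from the complex of the two partners, by 0.2 kcal/mol, which counts as about the same. Enthalpy is the next kind, with a barrier of 11.7 kcal/mol in enthalpy above the complex of the two partners at ωB97M-V/def2-TZVP//B3LYP-D3(BJ)/def2-SVP in the gas phase. Going from electronic energy to enthalpy at B3LYP-D3(BJ)/def2-SVP in the gas phase moves the barrier, counted from the complex of the two partners, by 1.0 kcal/mol, which counts as about the same.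

The next quantity is the difference between the saddle point and the minimum it is counted from in the thermodynamic potential that applies at constant temperature and pressure. The harmonic treatment yields a barrier of 14.4 kcal/mol in free energy (harmonic, 1 atm) above the complex of the two partners at ωB97M-V/def2-TZVP//B3LYP-D3(BJ)/def2-SVP in the gas phase. Going from electronic energy to free energy (harmonic, 1 atm) at B3LYP-D3(BJ)/def2-SVP in the gas phase raises the barrier, counted from the complex of the two partners, by 1.7 kcal/mol. The treatment of the low modes comes next, and it yields a barrier of 13.5 kcal/mol in free energy (low modes after Grimme, 1 atm) above the complex of the two partners at ωB97M-V/def2-TZVP//B3LYP-D3(BJ)/def2-SVP in the gas phase. Going from electronic energy to free energy (low modes after Grimme, 1 atm) at B3LYP-D3(BJ)/def2-SVP in the gas phase moves the barrier, counted from the complex of the two partners, by 0.8 kcal/mol, which counts as about the same.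

The standard state remains as the last variable of this kind. For the harmonic treatment, the figure is a barrier of 14.4 kcal/mol in free energy (harmonic, 1 M) above the complex of the two partners at ωB97M-V/def2-TZVP//B3LYP-D3(BJ)/def2-SVP in the gas phase. Going from electronic energy to free energy (harmonic, 1 M) at B3LYP-D3(BJ)/def2-SVP in the gas phase raises the barrier, counted from the complex of the two partners, by 1.7 kcal/mol. With the low modes treated after Grimme, the figure is a barrier of 13.5 kcal/mol in free energy (low modes after Grimme, 1 M) above the complex of the two partners at ωB97M-V/def2-TZVP//B3LYP-D3(BJ)/def2-SVP in the gas phase. Going from electronic energy to free energy (low modes after Grimme, 1 M) at B3LYP-D3(BJ)/def2-SVP in the gas phase moves the barrier, counted from the complex of the two partners, by 0.8 kcal/mol, which counts as about the same.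

The geometries now stay fixed. What does each further method give on them? The barrier in electronic energy above the complex of the two partners in the gas phase, always with the saddle point and the minima on both sides as optimised at B3LYP-D3(BJ)/def2-SVP, comes to 11.5 kcal/mol at B3LYP-D3(BJ)/def2-SVP, 10.8 kcal/mol at B3LYP-D3(BJ)/6-31G(d), 14.4 kcal/mol at ωB97X-D/def2-TZVP and 12.7 kcal/mol at ωB97M-V/def2-TZVP. Each level can also be placed against the level of the geometry. In electronic energy in the gas phase, the change from B3LYP-D3(BJ)/def2-SVP to B3LYP-D3(BJ)/6-31G(d)//B3LYP-D3(BJ)/def2-SVP moves the barrier, counted from the complex of the two partners, by 0.7 kcal/mol, which counts as about the same. Next, in electronic energy in the gas phase, the change from B3LYP-D3(BJ)/def2-SVP to ωB97X-D/def2-TZVP//B3LYP-D3(BJ)/def2-SVP raises the barrier, counted from the complex of the two partners, by 2.9 kcal/mol.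

Where does the step lead, once the ring has closed? The path shows a -84.0 kcal/mol reaction energy in electronic energy between the minima at the two ends of the path at B3LYP-D3(BJ)/def2-SVP in the gas phase. The path shows a -90.7 kcal/mol reaction energy in electronic energy between the minima at the two ends of the path at ωB97M-V/def2-TZVP//B3LYP-D3(BJ)/def2-SVP in the gas phase.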